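Look at the molecule before you think about any energy. The reactant is `CCCC(O)C(N)=O`, and with labels on the reacting atoms it is `C[CH2:2]CC(O)[C:8](N)=[O:4]`. C2 is a carbon of the alkyl chain: it bears a methyl group, the hydrogen H2 and a methylene group. That methylene group is joined to a carbon with a hydroxyl group, and this carbon is joined to C8. C8 is the carbonyl carbon of a primary amide, with an amino group and the oxygen O4 on it.

What has to happen? The product is `C[CH:2]1CC(O)[C:8]1(N)[OH:4]`, a ring of four carbon atoms. The C2-C8 bond forms and closes that ring. The O4-H2 bond forms, so O4 ends as a hydroxyl group. The C2-H2 bond breaks. The C8-O4 bond drops to a single bond. At the transition state the reacting atoms C2, C8, O4 and H2 make a ring of four atoms.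

What would you expect from the drawing alone? A forecaster who saw only the structures reasoned that nothing in the substrate assists the step. It thought that the hydrogen on a plain alkyl carbon is neither acidic nor weakened. It reasoned that the amide nitrogen makes C8 a poor partner for a carbon that attacks. The forecaster expected the four-membered product to be costly as well, and it expected a very high barrier. On the sequence, the forecaster argued that C2 must come near C8 to bring H2 within reach of O4. The ring bond should therefore change ahead of the break at C2, in the forecaster's view. The forecaster expected that the path would run in two stages, with the closure between the carbons expected to come before the hydrogen shift. The transition state should then be late.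

Now walk along the path. Two conventions come in here: the level is B3LYP-D3(BJ)/def2-SVP in the gas phase and the energies are given in electronic energy, unless something else is named; a barrier is counted from the minimum at the reactant end of the path. In addition, by bond order is meant the Wiberg bond order in the IAO basis, by charge the IAO charge.

Where is the hydrogen at the top of the path, and how close are the two carbons? In the calculation, 21% into the stretch of the path in which the bonds change, the electronic energy at B3LYP-D3(BJ)/def2-SVP in the gas phase stands at 83.6 kcal/mol above the minimum at the reactant end of the path; C2-C8 is 2.48 Å long (bond order 0.24), O4-H2 is 1.03 Å long (0.63), C2-H2 is 1.87 Å long (0.17). That point is the saddle point itself, and it gives the step a barrier of 83.6 kcal/mol in electronic energy above the minimum at the reactant end of the path at B3LYP-D3(BJ)/def2-SVP in the gas phase. Single-point energies on the same geometries yield a barrier of 85.5 kcal/mol in electronic energy above the minimum at the reactant end of the path at ωB97M-V/def2-TZVP//B3LYP-D3(BJ)/def2-SVP in the gas phase. On the height of the barrier, the blind forecast of 72.0 kcal/mol for the barrier in electronic energy above the minimum at the reactant end of the path at B3LYP-D3(BJ)/def2-SVP in the gas phase lies 11.6 kcal/mol under the calculated value.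

How do the two bonds to H2 behave relative to each other? The computed path shows that along the path C2-H2 and O4-H2 change together.

Next, look at the ring bond and at what remains between C2 and H2 further on. Past the saddle point, 50% into the stretch of the path in which the bonds change, the electronic energy at B3LYP-D3(BJ)/def2-SVP in the gas phase stands at 75.7 kcal/mol above the minimum at the reactant end of the path; C2-C8 is 2.28 Å long (bond order 0.57), O4-H2 is 0.97 Å long (0.83), C2-H2 is 2.38 Å long (0.01).

You now have what you need for the remaining questions. As to the sequence, the blind forecast that C2-C8 would change before C2-H2 along the path has the numbers leaning against it: they put C2-H2 ahead, though not by enough on every measure for a firm call. The forecast that the path would run in two stages does not hold: along the path the bonds change in one stage. Concerning the place of the saddle point, the forecast that the transition state would be late holds: judged by how far the bond changes have come, the transition state is late.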